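I read the groups off the drawing. The methyl member is `C/[CH:2]=[CH:7]/[CH:9]=[CH2:4].O=C1C=C(Br)C(=O)[CH:1]=[CH:8]1>>C[C@@H:2]1[CH:7]=[CH:9][CH2:4][C@@H:8]2C(=O)C=C(Br)C(=O)[C@H:1]12`. The trifluoromethyl member is `FC(F)(F)/[CH:2]=[CH:7]/[CH:9]=[CH2:4].O=C1C=C(Br)C(=O)[CH:1]=[CH:8]1>>O=C1C=C(Br)C(=O)[C@H:1]2[C@@H:2](C(F)(F)F)[CH:7]=[CH:9][CH2:4][C@@H:8]12`. The diene carries the group that varies, and it carries it on C2. C2 is a reacting atom and one terminus of the diene. The other terminus, C4, is a plain methylene end. The dienophile `O=C1[CH:8]=[CH:1]C(=O)C(Br)=C1` is the same in both members. Its reacting carbons are C1 and C8, joined by a ring double bond, and each has a carbonyl carbon as neighbour. The bromine stands on the other ring double bond, on neither reacting atom. Two bonds form, C4-C8 and C2-C1, and a new ring closes. C9-C7 rises to a double bond. C4-C9, C7-C2 and C8-C1 each drop to a single bond. So the change sits right on an atom that takes up a new bond.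

A forecaster looking only at these structures would start from the dienophile. The forecaster judged it strongly electron-poor, with two carbonyl groups and a bromine pulling density out of the ring. The forecaster reasoned that the barrier would hang on how much density the diene can push toward the dienophile. It expected the methyl group to donate density and shrink the frontier gap. It expected the trifluoromethyl group to withdraw density and widen that gap. The forecaster concluded that the methyl member would have the lower barrier, and it expected a clear margin between the two.

Unless something else is named, an energy here is an electronic energy at ωB97M-V/def2-TZVP on geometries from B3LYP-D3(BJ)/def2-SVP in the gas phase, and a barrier is counted from the separated molecules. On the order of the two members: the blind forecast that the methyl member would have the lower barrier holds: the barrier in electronic energy above the separated molecules at ωB97M-V/def2-TZVP//B3LYP-D3(BJ)/def2-SVP in the gas phase for the trifluoromethyl member, 15.4 kcal/mol, is higher than that for the methyl member, 10.5 kcal/mol. The blind forecast of 3.5 kcal/mol for the gap by which the methyl member would lie below the other, both barriers taken in electronic energy above the separated molecules at ωB97M-V/def2-TZVP//B3LYP-D3(BJ)/def2-SVP in the gas phase, came out 1.4 kcal/mol too small, which counts as a hit.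

Going from the methyl member to the trifluoromethyl member in the calculation, the barrier in electronic energy above the separated molecules at ωB97M-V/def2-TZVP//B3LYP-D3(BJ)/def2-SVP in the gas phase of the trifluoromethyl member lies 4.9 kcal/mol above that of the methyl member. The same two members have a second pair of barriers to set beside it: the barrier in electronic energy above the separated molecules at B3LYP-D3(BJ)/def2-SVP in the gas phase for the methyl member, 2.9 kcal/mol, is lower than that for the trifluoromethyl member, 7.8 kcal/mol.

I keep those figures and open the transition states. Both are endo, and in both the reacting atoms form a ring of six. The group stands on C2. The next bond to ask about is C2-C1. By bond order is meant the Wiberg bond order in the IAO basis, at B3LYP-D3(BJ)/def2-SVP. In the optimised structures, C2-C1 at the transition state of the trifluoromethyl member, 2.30 Å, is shorter than that bond at the transition state of the methyl member, 2.51 Å. For its bond order, the share of its change in bond order that C2-C1 has made at the transition state of the trifluoromethyl member, 33%, is larger than that at the transition state of the methyl member, 24%.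

Now the bond at the other terminus, C4-C8. In the computed geometries, C4-C8 at the transition state of the trifluoromethyl member, 2.17 Å, is longer than that bond at the transition state of the methyl member, 2.00 Å. For its bond order in turn, the share of its change in bond order that C4-C8 has made at the transition state of the methyl member, 48%, is larger than that at the transition state of the trifluoromethyl member, 38%.

I set the two bonds of each member side by side. C2-C1 at the transition state of the methyl member, 2.51 Å, is longer than C4-C8, 2.00 Å, and at the transition state of the methyl member, C4-C8 is further along than C2-C1. C2-C1 at the transition state of the trifluoromethyl member, 2.30 Å, is longer than C4-C8, 2.17 Å.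

Where on the path do these structures stand? The transition state is early in both members.

Where does the step end? In the calculation, the reaction energy in electronic energy between the separate, relaxed molecules of the two sides at ωB97M-V/def2-TZVP//B3LYP-D3(BJ)/def2-SVP in the gas phase for the methyl member, -42.4 kcal/mol, and that for the trifluoromethyl member, -42.4 kcal/mol, are about the same.

Does the barrier go along with the C4-C8 distance at the transition state?

In this pair the lower barrier in electronic energy above the separated molecules at ωB97M-V/def2-TZVP//B3LYP-D3(BJ)/def2-SVP in the gas phase goes with the shorter C4-C8 distance at the transition state.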